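`Clc1ccc([C:6]([CH:7]=[C:1]=[O:5])=[O:8])cc1.C[C:3]#[CH:10]>>C[c:3]1[o:8][c:6](-c2ccc(Cl)cc2)[cH:7][c:1](=[O:5])[cH:10]1`

`Clc1ccc([C:6]([CH:7]=[C:1]=[O:5])=[O:8])cc1.CO[C:3]#[CH:10]>>CO[c:3]1[o:8][c:6](-c2ccc(Cl)cc2)[cH:7][c:1](=[O:5])[cH:10]1`

One class holds both reactions shown: taken from left to right as drawn, either one is a [4+2] cycloaddition of an alpha-oxoketene with an alkyne to a 4H-pyran-4-one.

Note to self: the methyl member and the methoxy member start from the same alpha-oxoketene, `[O:5]=[C:1]=[CH:7][C:6](=[O:8])c1ccc(Cl)cc1`. It has a para-chlorophenyl ring on the carbonyl carbon C6, whose oxygen is O8; C6 is bonded to C7, which carries a hydrogen, and C7 to the ketene carbon C1, which carries O5. The other left-hand molecule is in each case a terminal alkyne, with C3 triple-bonded to C10 and the hydrogen on C10. In the methyl member that alkyne is `C#CC`, in the methoxy member `C#COC`.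

The right-hand side of each reaction is one molecule with a new six-membered ring that holds one oxygen. Ring atoms in sequence: O8, C3, C10, C1, C7, C6. The new bonds are O8-C3 and C1-C10, each joining the two left-hand molecules. No bond is gone outright. O8-C6 drops to a single bond, C7-C1 drops to a single bond, C3-C10 goes from triple to double, and C6-C7 rises to a double bond.

The one changed group is the substituent on C3: methyl in the methyl member, methoxy in the methoxy member, bonded to C3 through its oxygen. On the left it sits on the alkyne carbon C3. On the right it sits on that same atom, now a ring carbon between O8 and C10. On both sides, then, the group stands directly on an atom whose bonds change.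

A reaction energy is, for both members, the difference between the separate, relaxed molecules of the two sides, left-hand side subtracted from right-hand side; which member has the lower, that is the more negative, reaction energy is said only for differences above 1.0 kcal/mol; the four reaction energies are electronic energies, computed at B3LYP-D3(BJ)/def2-SVP; in the solvent model no structure is relaxed again: reactants and products stand as optimised in the gas phase.

For the reaction energy in the gas phase the calculation returns -63.5 kcal/mol for the methyl member and -75.7 kcal/mol for the methoxy member, so that the methoxy member lies 12.2 kcal/mol lower.

Taken in a conductor-like polarizable continuum model of toluene, the reaction energy is -63.2 kcal/mol in the methyl member's case and -75.5 kcal/mol in the methoxy member's, so that the methoxy member lies 12.3 kcal/mol lower.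

On paper, the methoxy member's reaction forwards and the methyl member's backwards add up to an exchange, whose energy is the methoxy member's reaction energy less the methyl member's.

The step from the gas phase to the conductor-like model of toluene changes the reaction energy of the methyl member by +0.3 kcal/mol and that of the methoxy member by +0.2 kcal/mol; with its sign, the difference is -12.2 kcal/mol before and -12.3 kcal/mol after the change, 0.1 kcal/mol apart.

Within the class (333 counted pairs from 229 reactions), one reaction energy shifts by 0.6 kcal/mol and a pair's difference by 0.2 kcal/mol (median sizes); in eight pairs out of ten the difference changes by 0.5 kcal/mol at most; of 217 pairs with a lower member in the gas phase, that member is still the lower in the conductor-like model of toluene in 207, the other one in none, and the call is too close in 10; that count includes this pair.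

If a further pair from the class is to be judged, carry the difference in the gas phase over unchanged; eight times out of ten the difference in the conductor-like model of toluene lies within 0.5 kcal/mol of that; of the 217 ranked pairs the ranking survives in 207; one reaction energy alone shifts by 0.6 kcal/mol in the median, at least double the 0.2 kcal/mol of a difference; what is measured is the change of medium, not the error of the continuum model.

Carried over unchanged, this pair's difference would be off by 0.1 kcal/mol, within the 0.5 kcal/mol allowed; the ranking is the same both times: the methoxy member lies lower in the gas phase and in the conductor-like model of toluene.

How often such an estimate holds was counted on some computed cases of the class; for further cases it may hold less often.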